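At the reactant end of the path, before any bond has started to change, every heavy atom of the step still stands in one molecule, and the whole change is drawn as `C[Si](C)(C)[C:11]1=[CH:3][C@@H:6]2[O:5][C:8](=O)[C@@:2]1(F)[CH:9]=[CH:4]2>>O=[C:8]=[O:5].C[Si](C)(C)[c:11]1[c:2](F)[cH:9][cH:4][cH:6][cH:3]1`. The step drawn here, read from left to right, is a retro-Diels-Alder loss of carbon dioxide from the bicyclic adduct of a 2-pyrone and an alkyne. The reactant has two bridgehead carbons, C2 and C6, joined by three bridges of two atoms each. One bridge is the lactone unit: O5 is bonded to C6, C8 is bonded to C2, and C8 also carries a carbonyl oxygen. The second bridge is the double bond C9-C4, with C9 bonded to C2 and C4 bonded to C6. The third is the double bond C11-C3, with C11 bonded to C2 and C3 bonded to C6. Each pair of bridges closes a six-membered ring, so the skeleton holds three such rings. C2 carries no hydrogen: it bears fluorine, and its other three neighbours are C8, C9 and C11. C6 bears one hydrogen beside O5, C3 and C4. The trimethylsilyl group stands on C11, so fluorine and silicon are attached to neighbouring carbons. C3, C4 and C9 each carry one hydrogen. Two bonds break in this step, C2-C8 and C6-O5, and no bond forms between atoms that were apart. C2 and C6 each go from four bonded neighbours to three. The lactone bridge leaves as `O=[C:8]=[O:5]`: C8 keeps its carbonyl oxygen and O5, and O5-C8 rises to a double bond. The ring of C2, C9, C4, C6, C3 and C11 stays behind and ends as the benzene ring of `C[Si](C)(C)[c:11]1[cH:3][cH:6][cH:4][cH:9][c:2]1F`. In that ring C2-C9, C2-C11, C4-C6 and C6-C3 gain double-bond character, and C9-C4 and C11-C3, drawn double in the reactant, are ring bonds of the benzene ring. No substituent migrates: fluorine stays on C2, the trimethylsilyl group stays on C11, and the other four ring carbons each carry one hydrogen. Counted from the minimum at the reactant end of the path, the energies are electronic, at B3LYP-D3(BJ)/def2-SVP in the gas phase; how far a bond has come is measured by the share made of its change in Wiberg bond order from end to end of the path. This step's barrier is 13.2 kcal/mol and its reaction energy -53.8 kcal/mol. The saddle point has C2-C8 at 1.75 Å (bond order 0.62) and C6-O5 at 1.91 Å (bond order 0.46). On the mean the two breaking bonds have come 38% of their way at the saddle point; the 372 steps of its class computed alike show a median of 39%, eight of ten between 36% and 41%: this step lies inside that span. Up to a reaction energy of -53.4 kcal/mol, their median, these steps make up the more downhill half, with saddle points at a median of 39%; the other half at 39%: within a point of each other: in this class the two halves do not part; this step is of the more downhill half. Beside two other classes computed alike, from the most downhill on, each with its median reaction energy and the median of how far the bonds have come at its saddle points: this step's own class, 372 steps: -53.4 kcal/mol, 39%; 71 steps of the kind a 1,3-dipolar cycloaddition of a diazo compound to a carbonyl group: -10.6 kcal/mol, 42%; 78 steps of the kind a [2,3]-sigmatropic rearrangement of a propargylic sulfenate to an allenyl sulfoxide: +4.1 kcal/mol, 50%. Over the steps of this step's class the bond in C2-C8's place is the further along at the saddle point in 0 of every 100, the one in C6-O5's place in 83; in 17 the two are level or no call can be made; in this step C6-O5 is the further along. Within 3 points of the median of this step's class: there lie eight of ten or more of its steps, and so much a next step of the class has to allow for. At the more reliable ωB97M-V/def2-TZVP the median reaction energy for the [2,3]-sigmatropic rearrangement of a propargylic sulfenate to an allenyl sulfoxide would be about -4 kcal/mol in place of +4.1 kcal/mol, so over half of the steps counted for it are downhill, not uphill.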